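`CO[C:3]([CH:7]=[CH2:9])=[CH2:4].c1ccc([CH:6]=[S:5])cc1`

Six atoms make up the ring in which the bonds change, C3, C4, C6, S5, C9 and C7, and the step as drawn is `CO[C:3]([CH:7]=[CH2:9])=[CH2:4].c1ccc([CH:6]=[S:5])cc1>>CO[C:3]1=[CH:7][CH2:9][S:5][C@@H:6](c2ccccc2)[CH2:4]1`. The step drawn here, read from left to right, is a hetero-Diels-Alder reaction of a diene with a thiocarbonyl compound. Partner A is `[CH2:9]=[CH:7][C:3](=[CH2:4])OC`, which bears C3, C4, C7 and C9, and partner B is `[S:5]=[CH:6]c1ccccc1`, which bears S5 and C6. In partner A, C4-C3 and C7-C9 are the two double bonds, joined through C3-C7, and a methoxy group stands on C3, next to the end carbon C4. In partner B, C6-S5 is the double bond, and C6 bears a phenyl group and one hydrogen. The two ends of the chain, C4 and C9, are the atoms that meet partner B: C4 bonds to C6, and C9 bonds to S5. Two bonds form, C4-C6 and C9-S5. C3-C7 rises to a double bond, and C4-C3, C7-C9 and C6-S5 each drop to a single bond. The methoxy group ends up on the one double bond of the new six-membered ring. How far have the new bonds come at the transition state? Which partner gives electrons? What does it cost to bend each partner into shape?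

Charges are IAO charges and bond orders are Wiberg bond orders in the IAO basis, at B3LYP-D3(BJ)/def2-SVP. The calculation locates an exo transition state with a single imaginary frequency of 367i cm-1. Its geometry has 2.24 Å for C4-C6 and 2.47 Å for C9-S5 at the transition state. The finished ring then has a C4-C6 distance of 1.55 Å at the product end of the path and a C9-S5 distance of 1.86 Å. Does one new bond come further than the other? At the transition state, C4-C6 and C9-S5 are about equally far along, and the bond order of C4-C6 at the transition state, 0.38, and that of C9-S5, 0.36, are about the same. Within the chain, the same structure has a C3-C7 bond order of 1.28 at the transition state and a C4-C3 bond order of 1.42. On the scale from reactant to product, the two forming bonds have made 36% of their change in bond order on average, and the saddle point is early. Along the path the bonds change in one stage.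

Charge passes between the molecules: partner A has given up 0.18 e of charge at the transition state, and partner B has taken up 0.18 e of charge at the transition state. The frontier orbitals offer two pairings across the partners: the gap from the HOMO of partner B to the LUMO of partner A at B3LYP-D3(BJ)/def2-SVP, 5.2 eV, is larger than the gap from the HOMO of partner A to the LUMO of partner B at B3LYP-D3(BJ)/def2-SVP, 3.4 eV. At the new carbon-carbon link, C4 carries -0.40 e on C4 at the reactant end of the path and then -0.33 e on C4 at the transition state.

The height of the barrier comes next. The setting, unless another is named: free energy (low modes after Grimme, 1 M), ωB97X-D/def2-TZVP//B3LYP-D3(BJ)/def2-SVP, the gas phase, with a barrier measured from the separated molecules. In the calculation, the climb to the transition state is a barrier of 25.6 kcal/mol above the separated molecules, in free energy (low modes after Grimme, 1 M) at ωB97X-D/def2-TZVP//B3LYP-D3(BJ)/def2-SVP in the gas phase. For the cost of bending, the electronic distortion energy of partner A at B3LYP-D3(BJ)/def2-SVP in the gas phase, 16.0 kcal/mol, is larger than that of partner B, 6.9 kcal/mol. The 16.0 kcal/mol of electronic energy to distort partner A, the 6.9 kcal/mol of electronic energy to distort partner B and the electronic interaction energy of -17.6 kcal/mol between them add up to the barrier of 5.3 kcal/mol in electronic energy above the separated molecules at B3LYP-D3(BJ)/def2-SVP in the gas phase. Where does the step end? The calculation gives a reaction energy that comes to -22.3 kcal/mol between the separate, relaxed molecules of the two sides, in free energy (low modes after Grimme, 1 M) at ωB97X-D/def2-TZVP//B3LYP-D3(BJ)/def2-SVP in the gas phase.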